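`C[BH-:1](C)[O+:7]=[C:8](C)Cc1ccco1`

Let us begin with what the drawing gives us. On the left, B1 carries two methyl groups and the hydrogen H1, and it is also bonded to O7, so boron has four neighbours and a formal negative charge. O7 bears a formal positive charge and is double-bonded to C8. C8 has two other groups, a methyl group and a methylene group, and the methylene group is joined to a furan ring. The ring has five atoms, one of them oxygen, and it is drawn alike on both sides. Here is the whole step on the board: `C[BH-:1](C)[O+:7]=[C:8](C)Cc1ccco1>>C[B:1](C)[O:7][C@@H:8](C)Cc1ccco1`. As drawn, from left to right, this step is a hydride shift from boron to carbon in the Lewis adduct of a borane and a carbonyl compound.

Now we compare the two sides atom by atom. H1-C8 forms and B1-H1 breaks. C8-O7 drops to a single bond. On the right, B1 has three neighbours, the two methyl carbons and O7, and B1 and O7 both carry no formal charge. C8 now holds four different groups: the former H1, O7, the methyl group and the methylene group. The drawing gives this centre one definite configuration. That is what the structures tell us, and what remains open is the course of the path and its cost.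

We need two conventions on the board for that. The bond orders are of Wiberg's kind, in the IAO basis. We also agree that what follows is electronic energy at B3LYP-D3(BJ)/def2-SVP in the gas phase wherever nothing else is named, with each barrier counted from the minimum at the reactant end of the path.

Where on the path does the transition state lie? The transition state lies at 15% of the stretch of the path in which the bonds change. How far have the two bonds changed at that saddle point? The two forming and breaking bonds have made 12% of their change in bond order at the transition state, on average: by that measure (under 40% early, over 60% late) it is early; where it lies on the way, in per cent of the stretch, is another measure. And how high is the saddle point? The climb comes out as a 12.1 kcal/mol barrier in electronic energy above the minimum at the reactant end of the path at B3LYP-D3(BJ)/def2-SVP in the gas phase. Right beside it stands a 10.9 kcal/mol barrier in electronic energy above the minimum at the reactant end of the path at ωB97M-V/def2-TZVP//B3LYP-D3(BJ)/def2-SVP in the gas phase. Along the path the bonds change in one stage.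

Now we look at H1 and its two partners, C8 and B1. 24% into the stretch of the path in which the bonds change, the electronic energy at B3LYP-D3(BJ)/def2-SVP in the gas phase stands at 11.5 kcal/mol above the minimum at the reactant end of the path; H1-C8 is 1.81 Å long (bond order 0.16), B1-H1 is 1.28 Å long (0.72).

Then we turn once again to H1-C8 and B1-H1. 99% into that stretch the energy stands at -20.5 kcal/mol; H1-C8 is 1.12 Å long (bond order 0.87), B1-H1 is 1.99 Å long (0.04). At 99% of that stretch the path is not yet at its end: the energy there lies 20.3 kcal/mol above the minimum at the product end of the path. The calculation gives a reaction energy of -40.8 kcal/mol in electronic energy between the minima at the two ends of the path at B3LYP-D3(BJ)/def2-SVP in the gas phase.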